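Exam question: for the step below, how high is the barrier, and what does a change of level do to that number on one set of optimised structures?

The step as drawn is `CC(C)(C)[N+:2](=[CH2:1])[O-:9].N#CC[CH:6]=[CH2:8]>>CC(C)(C)[N:2]1[CH2:1][CH2:8][C@@H:6](CC#N)[O:9]1`. On the left, N2 carries a tert-butyl group and the positive formal charge. It is double-bonded to C1, a methylene end, and single-bonded to O9, which carries the negative formal charge. In the other molecule, C8 is the methylene end of the alkene and C6 bears the cyanomethyl group. The step drawn here, read from left to right, is a 1,3-dipolar cycloaddition of a nitrone to an alkene. Two bonds form, C1-C8 and O9-C6. C1-N2 drops to a single bond, and so does C8-C6. The product holds a ring of five atoms: N2, C1, C8, C6 and O9, with the cyanomethyl group still on C6 and the tert-butyl group still on N2.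

At the saddle point the reacting atoms form a ring of five atoms, and the shape is exo. That saddle point and the minima on both sides were optimised at B3LYP-D3(BJ)/def2-SVP, and every other level is a single point on those geometries. What does each of the other levels do to the barrier, and how high is the barrier at each of them? What follows is electronic energy at B3LYP-D3(BJ)/def2-SVP in the gas phase, with each barrier counted from the separated molecules, wherever nothing else is named.

The first single point keeps the functional and changes the basis set. In electronic energy in the gas phase, the change from B3LYP-D3(BJ)/def2-SVP to B3LYP-D3(BJ)/6-31G(d)//B3LYP-D3(BJ)/def2-SVP moves the barrier, counted from the separated molecules, by 0.5 kcal/mol: the two values count as about the same. The next one changes the functional and keeps the basis set. In electronic energy in the gas phase, the change from B3LYP-D3(BJ)/def2-SVP to ωB97X-D/def2-SVP//B3LYP-D3(BJ)/def2-SVP raises the barrier, counted from the separated molecules, by 2.2 kcal/mol. Two single points remain, each with that new functional on another basis set. In electronic energy in the gas phase, the change from B3LYP-D3(BJ)/def2-SVP to ωB97X-D/6-311+G(d,p)//B3LYP-D3(BJ)/def2-SVP raises the barrier, counted from the separated molecules, by 5.0 kcal/mol. In electronic energy in the gas phase, the change from B3LYP-D3(BJ)/def2-SVP to ωB97X-D/def2-TZVP//B3LYP-D3(BJ)/def2-SVP raises the barrier, counted from the separated molecules, by 6.7 kcal/mol.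

Now the barriers themselves, in the same order, opening with the level of the geometry. The calculation starts from a barrier of 3.4 kcal/mol in electronic energy above the separated molecules at B3LYP-D3(BJ)/def2-SVP in the gas phase. The first single point gives a barrier of 2.9 kcal/mol in electronic energy above the separated molecules at B3LYP-D3(BJ)/6-31G(d)//B3LYP-D3(BJ)/def2-SVP in the gas phase. The second comes to a barrier of 5.6 kcal/mol in electronic energy above the separated molecules at ωB97X-D/def2-SVP//B3LYP-D3(BJ)/def2-SVP in the gas phase. The third stands at a barrier of 8.4 kcal/mol in electronic energy above the separated molecules at ωB97X-D/6-311+G(d,p)//B3LYP-D3(BJ)/def2-SVP in the gas phase. The fourth yields a barrier of 10.1 kcal/mol in electronic energy above the separated molecules at ωB97X-D/def2-TZVP//B3LYP-D3(BJ)/def2-SVP in the gas phase.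

What remains is the other end of the step: what energy separates the product from the two reactants at each level? The level of the geometry has a -31.9 kcal/mol reaction energy in electronic energy between the separate, relaxed molecules of the two sides at B3LYP-D3(BJ)/def2-SVP in the gas phase. The first single point gives a -33.7 kcal/mol reaction energy in electronic energy between the separate, relaxed molecules of the two sides at B3LYP-D3(BJ)/6-31G(d)//B3LYP-D3(BJ)/def2-SVP in the gas phase. The second comes to a -38.4 kcal/mol reaction energy in electronic energy between the separate, relaxed molecules of the two sides at ωB97X-D/def2-SVP//B3LYP-D3(BJ)/def2-SVP in the gas phase. The third stands at a -34.0 kcal/mol reaction energy in electronic energy between the separate, relaxed molecules of the two sides at ωB97X-D/6-311+G(d,p)//B3LYP-D3(BJ)/def2-SVP in the gas phase. The fourth yields a -32.8 kcal/mol reaction energy in electronic energy between the separate, relaxed molecules of the two sides at ωB97X-D/def2-TZVP//B3LYP-D3(BJ)/def2-SVP in the gas phase.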